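What hangs on the reacting atoms can be read straight from the drawing: `C/[N+:6]([CH2-:9])=[CH:8]/C#N.CN(C)[CH:1]=[CH2:4]>>CN(C)[C@@H:1]1[C@@H:8](C#N)[N:6](C)[CH2:9][CH2:4]1`. Take the left-hand partner, `[CH2-:9]/[N+:6](C)=[CH:8]\C#N`, a three-atom unit of carbon, nitrogen and carbon. N6 sits in the middle with a formal positive charge and carries a methyl group. C9 is a bare methylene end with the formal negative charge, joined to N6 by a single bond. C8 is the other end: it is doubly bonded to N6, holds one hydrogen and carries the cyano group. So one end of this unit bears a substituent and the other bears none.

The other partner, `[CH2:4]=[CH:1]N(C)C`, is a vinyl amine. C1 carries the dimethylamino group and one hydrogen. C4 is the terminal methylene, with two hydrogens and nothing else. C1 and C4 are joined by the double bond.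

Now trace the labels into the product, `CN(C)[C@H:1]1[CH2:4][CH2:9][N:6](C)[C@@H:8]1C#N`. The product as drawn holds a five-membered ring with one nitrogen. Reading round that ring gives N6, C8, C1, C4, C9 and back to N6. N6 keeps its methyl group and is now a neutral ring amine. C8 and C1 are adjacent ring carbons, one with the cyano group and one with the dimethylamino group, while C4 and C9 are plain methylene groups. Two bonds form: C8-C1 joins the substituted end of the unit to the carbon bearing the amine, and C9-C4 joins the two methylene ends. C1-C4 and N6-C8 each drop to a single bond. The calculation treats all of this as one step, through a transition state of endo shape. How high is the barrier to that step?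

No structure was relaxed in a solvent: each number there rests on single points at the gas-phase geometries and is set against the gas phase; energies are electronic, at B3LYP-D3(BJ)/def2-SVP, the barrier counted from the complex of the two partners; 0.5 kcal/mol or less counts as about the same. For this step the calculation gives a barrier of 7.1 kcal/mol in the gas phase. With the conductor-like model, acetonitrile lowers the barrier by 1.2 kcal/mol; toluene lowers it by 0.6 kcal/mol. C1 and C8 are both drawn as stereocentres in the product. With SMD, acetonitrile lowers the barrier by 1.0 kcal/mol; toluene lowers it by 0.4 kcal/mol: the second counts as about the same as in the gas phase. The cyano group on C8 and the dimethylamino group on C1 are carried unchanged into the product. The conductor-like model and SMD lie within 0.5 kcal/mol of each other in the barrier, for each solvent. Charges are IAO charges. The labelled atoms are N6, C8 and C9 of the three-atom unit and C1 and C4 of the vinyl amine; at them C8-C1 and C9-C4 form, and C1-C4 and N6-C8 each drop to a single bond. At the transition state the labelled atoms bear 0.21 e less charge, signs aside, than at the reactant end of the path. Of every 100 steps computed alike whose labelled atoms bear over 0.10 e less charge, signs aside, at the transition state, acetonitrile in the conductor-like model lowers the barrier in 31, leaves it about the same in 36 and raises it in 33: this step is one of the 31 with the lower barrier; in SMD acetonitrile lowers this step's barrier.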